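Let us start with what stands on the board. Here is the methylsulfonyl member as drawn: `CS(=O)(=O)[N:9]=[N+:5]=[N-:8].FC(F)[C:3]#[CH:2]>>CS(=O)(=O)[n:9]1[n:5][n:8][cH:2][c:3]1C(F)F`. The azide `CS(=O)(=O)[N:9]=[N+:5]=[N-:8]` carries the methylsulfonyl group on N9, and the chain runs on through N5 to N8. The alkyne `[CH:2]#[C:3]C(F)F` has the difluoromethyl group on C3 and a hydrogen on C2. Two bonds form, N9-C3 and N8-C2. The product `CS(=O)(=O)n1nncc1C(F)F` has a five-membered ring.

Now we rub out one group. The pentafluorophenyl member brings the azide `[N-:8]=[N+:5]=[N:9]c1c(F)c(F)c(F)c(F)c1F` to the same alkyne, and everything else in the reaction stays as it was. The change sits directly on N9, an atom that gains a bond. In the ring, N9 is bonded to C3, the carbon with the difluoromethyl group. N8 stands at the other end of the azide chain, two bonds away from N9.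

We have some open questions, then. How high is the barrier with each group on N9? What does the transition state look like at N9-C3, the bond on the changed atom, and at N8-C2, the bond at the other end? Where does each reaction end?

We take the energies with one convention throughout: energies are given in electronic energy at ωB97M-V/def2-TZVP//B3LYP-D3(BJ)/def2-SVP in the gas phase and a barrier is counted from the separated molecules, unless something else is named. Turning to the barriers of the pair, going from the methylsulfonyl member to the pentafluorophenyl member lowers the barrier in electronic energy above the separated molecules at ωB97M-V/def2-TZVP//B3LYP-D3(BJ)/def2-SVP in the gas phase by 2.7 kcal/mol, from 17.5 kcal/mol to 14.8 kcal/mol.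

For the saddle points we need a convention too: by bond order is meant the Wiberg bond order in the IAO basis, at B3LYP-D3(BJ)/def2-SVP. Where on the path do they sit? The transition state is early in both members.

We begin with the bond on the changed atom, N9-C3, and set N8-C2 beside it. How do these two stand in the methylsulfonyl member? At the transition state of the methylsulfonyl member, N8-C2 and N9-C3 are about equally far along. And across the pair, how far have the two new bonds come, and how evenly? The two members are about the same in the mean share of their change in bond order that the two forming bonds have made, the share of its change in bond order that N9-C3 has made, the share of its change in bond order that N8-C2 has made and the synchronicity, all at the transition state.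

Next we go to the far side of the path, with the ring closed. The reaction energy in electronic energy between the separate, relaxed molecules of the two sides at ωB97M-V/def2-TZVP//B3LYP-D3(BJ)/def2-SVP in the gas phase for the pentafluorophenyl member, -73.7 kcal/mol, is lower than that for the methylsulfonyl member, -67.4 kcal/mol.

We finish back at the barriers, this time with the method that gave the structures: the barrier in electronic energy above the separated molecules at B3LYP-D3(BJ)/def2-SVP in the gas phase for the methylsulfonyl member, 9.6 kcal/mol, is higher than that for the pentafluorophenyl member, 8.4 kcal/mol.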